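Start with the drawing, `O=[C:9]1[C@@H:4]2C[C@@H](c3ccsc3)[C@@H:5]([CH:1]=[CH:2]2)[O:8]1>>O=[C:9]=[O:8].c1cc([C@@H]2C[CH:4]=[CH:2][CH:1]=[CH:5]2)cs1`. C9 is the carbonyl carbon of a lactone: it carries the exocyclic oxygen and is joined to the ring oxygen O8 and to C4. C4 bears one hydrogen and a methylene group, and it is joined to the alkene carbon C2. C5 bears one hydrogen and O8, and it is joined to the alkene carbon C1 and to the ring carbon that carries the thienyl group.

The step drawn here, read from left to right, is a retro-Diels-Alder loss of carbon dioxide from the bicyclic adduct of a 2-pyrone and an alkene.

The reactant `O=[C:9]1[O:8][C@@H:5]2[CH:1]=[CH:2][C@H:4]1C[C@H]2c1ccsc1` has a six-membered carbon ring, spanned between C4 and C5 by the two-atom bridge of C9 and O8. Two bonds break: C4-C9 and C5-O8. The bridge is lost as `O=[C:9]=[O:8]`, where O8-C9 rises to a double bond. The carbon ring becomes the cyclohexadiene `[CH:2]1=[CH:4]C[C@@H](c2ccsc2)[CH:5]=[CH:1]1`: C4-C2 rises to a double bond, C1-C5 rises to a double bond, and C2-C1 drops to a single bond. C4 and C5 are now the end carbons of the diene, each bearing one hydrogen.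

Both barriers start from the reactant at its lowest located minimum; B3LYP-D3(BJ)/def2-SVP, gas phase, is the level of geometries, harmonic frequencies and energies alike; in this class one molecule passes through the saddle point. The zero-point energy is the vibrational energy left at absolute zero; the saddle point's share less the starting point's is added to the electronic barrier. A correction of -2.5 kcal/mol leads from this step's barrier of 31.6 kcal/mol in electronic energy to 29.1 kcal/mol with zero-point energy. The class is counted over 413 steps: their median correction is -2.6 kcal/mol, and four in five of them fall between -2.7 kcal/mol and -2.4 kcal/mol; the step told here lies inside that range. An estimate for a further step of the class: its electronic barrier with 2.6 kcal/mol taken off, give or take 0.2 kcal/mol; at least four counted steps in five bear that out. Applied here the rule yields 29.0 kcal/mol, the calculation 29.1 kcal/mol; that leaves 0.1 kcal/mol, which is inside the margin. B3LYP-D3(BJ)/def2-SVP puts this step's electronic barrier too low: on the same geometries ωB97M-V/def2-TZVP gives 38.6 kcal/mol.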